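Start with the reaction as drawn, `C[CH:9]([N:7]=[O:8])[C:5](N)=O>>C/[CH:9]=[N+:7](\[O-:8])[C:5](N)=O`, and look at what you find around its reacting atoms. C9 carries a methyl group and a hydrogen. It also bears the nitroso group, joined through N7, where N7 has a double bond to O8. The fourth partner of C9 is C5, the carbonyl carbon of a primary amide, which holds its own oxygen and an amino group. The bonds that change in this step: a carbon-nitrogen bond forms, a carbon-carbon bond breaks, a carbon-nitrogen single bond becomes a double bond and a nitrogen-oxygen double bond becomes a single bond; the members of its class, steps that start from one molecule, drawn from a public data set and recomputed here, share this pattern. The sorting looks at the changing bonds and at which of them share an atom, at nothing beyond in the molecule; the members hold up to 8 non-hydrogen atoms.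

Now, what happens to these atoms in your single molecule? C9-C5 breaks and C5-N7 forms, and the amide carbon changes its partner from carbon to nitrogen. What about the bonds at N7 in the nitroso group? N7-O8 drops to a single bond, and C9-N7 rises to a double bond. Where do the reacting atoms stand at the saddle point? There, three of the four labelled atoms form a ring, and the other one lies outside it. And what is new in the product, `C/[CH:9]=[N+:7](\[O-:8])[C:5](N)=O`? N7 now has three partners and a positive formal charge, O8 bears a negative formal charge, and C9 holds the methyl group, the hydrogen and its double bond to N7.

Both barriers count from the minimum at the reactant end of the path, at B3LYP-D3(BJ)/def2-SVP in the gas phase, with geometries and harmonic frequencies of that level; in this class one molecule passes through the saddle point. A barrier with zero-point energy is the electronic barrier plus the change in the energy that vibrations retain at absolute zero. This step's barrier is 31.9 kcal/mol in electronic energy and 30.2 kcal/mol with zero-point energy: a correction of -1.7 kcal/mol. 31 steps counted for the class: a median correction of -1.7 kcal/mol, four in five between -2.4 kcal/mol and -1.0 kcal/mol; this step's correction lies inside that range. To estimate a further step of this class, take 1.7 kcal/mol off its electronic barrier and expect to be within 0.7 kcal/mol, as for at least four in five counted steps. Applied here the rule yields 30.2 kcal/mol, the calculation 30.2 kcal/mol; that leaves 0.0 kcal/mol, which is inside the margin.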